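`[CH:6]#[N+:5][S-:1].C[CH:7]=[O:4]>>C[C@@H:7]1[S:1][N:5]=[CH:6][O:4]1`

`FC(F)[C:6]#[N+:5][S-:1].C[CH:7]=[O:4]>>C[C@@H:7]1[S:1][N:5]=[C:6](C(F)F)[O:4]1`

The two reactions drawn here belong to one class: read from left to right, each is a 1,3-dipolar cycloaddition of a nitrile sulfide to a carbonyl group.

The single change between the two structures stands on C6: the hydrogen member carries a hydrogen atom there, the difluoromethyl member a difluoromethyl group. In each nitrile sulfide, C6 is triply bonded to N5, which bears a formal positive charge and is singly bonded to S1, the bearer of a formal negative charge. The partner in both members is acetaldehyde, with a methyl group on the carbonyl carbon C7 and a double bond from C7 to O4. In both reactions C6-O4 forms and S1-C7 forms, while C6-N5 drops to a double bond and O4-C7 drops to a single bond; no bond breaks. The varied group is attached directly to C6, an atom that takes on a new bond. Each product is a neutral five-membered ring. Its ring atoms run S1, N5, C6, O4, C7, and the methyl group remains on C7.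

Electronic energy and the gas phase hold for every barrier here; a gap is called only where it is larger than 1.0 kcal/mol; both members' barriers are counted from the separated molecules; each structure is the one optimised at B3LYP-D3(BJ)/def2-SVP, whatever the level of its energy.

At M06-2X/def2-TZVP one finds a barrier of 7.5 kcal/mol for the hydrogen member and of 4.9 kcal/mol for the difluoromethyl member; between the two lies a gap of 2.6 kcal/mol, the difluoromethyl member being the lower.

The barriers at ωB97M-V/def2-TZVP are 6.2 kcal/mol for the hydrogen member and 3.3 kcal/mol for the difluoromethyl member, a gap of 2.9 kcal/mol with the difluoromethyl member as the lower.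

The change from M06-2X/def2-TZVP to ωB97M-V/def2-TZVP moves the hydrogen member's barrier by -1.3 kcal/mol and the difluoromethyl member's by -1.6 kcal/mol: the gap (the difluoromethyl member's barrier less the hydrogen member's) goes from -2.6 kcal/mol to -2.9 kcal/mol and so moves by 0.3 kcal/mol.

Across 31 counted pairs of 31 reactions in this class, by size, the median move is 1.9 kcal/mol for a barrier and 0.4 kcal/mol for a gap, and eight gaps of ten move by 0.6 kcal/mol or less; of the 25 pairs whose gap is called at M06-2X/def2-TZVP, the order is kept at ωB97M-V/def2-TZVP by 25, turned round by none and too close to call for none; this pair is among those counted.

Should a further pair of this class come up, the estimate of the gap at ωB97M-V/def2-TZVP is the gap at M06-2X/def2-TZVP, to within 0.6 kcal/mol in eight cases of ten; the barriers themselves move at least twice as far: 1.9 kcal/mol in the median against 0.4 kcal/mol; what is counted is how the change of level carries through a pair, not the error of either level.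

This pair's own move of the gap, 0.3 kcal/mol, lies within the 0.6 kcal/mol of eight in ten; the pair's order holds: the difluoromethyl member has the lower barrier at M06-2X/def2-TZVP and at ωB97M-V/def2-TZVP.

How often such an estimate holds was counted on some computed cases of the class; for further cases it may hold less often.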